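The ring of atoms in which the bonds change has five members at the transition state of this reaction: `C/[N:5]=[N+:2](\C)[N-:9]c1ccccc1.CS[C:1]#[CH:7]>>CS[C:1]1=[CH:7][N:5](C)[N:2](C)[N:9]1c1ccccc1`. Three of the five reacting atoms are the nitrogens of `C/[N:5]=[N+:2](\C)[N-:9]c1ccccc1`, strung in the order N5, N2, N9; the other two are the alkyne carbons of `[CH:7]#[C:1]SC`, C1 and C7. Each nitrogen carries one group outside the chain: a methyl group on N5, a second methyl group on N2 and a phenyl group on N9. As drawn, N5 is joined to N2 by a double bond, N2 bears a formal positive charge, N9 bears a formal negative charge, and a single bond links N2 to N9. The alkyne is terminal: C7 bears the hydrogen and C1 bears the methylthio group. The two ends of the nitrogen chain, N5 and N9, are the atoms that reach the alkyne, and the central N2 takes no new bond to carbon. Reading the product atom by atom gives the pairing: N5, with its methyl group, is joined to C7, the carbon with the hydrogen, and N9, with its phenyl group, is joined to C1, the carbon with sulfur. Two bonds thus form, N5-C7 and N9-C1, and none breaks. N5-N2 drops to a single bond, and C7-C1 drops from a triple to a double bond. In `CSC1=CN(C)N(C)N1c1ccccc1` each of the three nitrogens has three single bonds and no formal charge is drawn. The product is a neutral five-membered ring of three adjacent nitrogens and two carbons, and the phenyl ring and the methylthio group pass through unchanged. What remains is the height of this saddle point.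

Each number in a solvent rests on single points at the gas-phase geometries, in electronic energy at B3LYP-D3(BJ)/def2-SVP, and is set against the gas phase; the barrier is counted from the complex of the two partners; up to 0.5 kcal/mol counts as about the same. The calculation gives the step a barrier of 17.5 kcal/mol in the gas phase. The conductor-like model raises the barrier by 0.1 kcal/mol in acetonitrile and leaves it unchanged to the tenth of a kcal/mol in toluene: both count as about the same as in the gas phase. SMD lowers the barrier by 0.4 kcal/mol in acetonitrile and lowers it by 0.5 kcal/mol in toluene: both count as about the same as in the gas phase. The conductor-like model and SMD lie within 0.5 kcal/mol of each other in the barrier, for each solvent. By charge is meant the IAO charge. The labelled atoms are N5, N2 and N9 of the nitrogen chain and C1 and C7 of the alkyne: N5-C7 and N9-C1 form there, N5-N2 drops to a single bond and C7-C1 drops to a double bond. Signs aside, the labelled atoms bear 0.20 e less charge at the transition state than at the reactant end of the path. Of every 100 steps computed alike whose labelled atoms bear over 0.10 e less charge, signs aside, at the transition state, acetonitrile in the conductor-like model lowers the barrier in 31, leaves it about the same in 35 and raises it in 34: this step is one of the 35 with about the same barrier; in SMD acetonitrile leaves this step's barrier about the same.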